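What a forecaster could see here was the structures, the bonds that change, the level of the calculation, the medium and the question asked; it could see no energy, length or bond order of the calculation. Written with its labels, the step is `CC(C)[S@@:7](=[O:9])[S:8][CH2:3]c1ccco1>>CC(C)[S:7][OH:9].c1coc([CH:3]=[S:8])c1`. The step drawn here, read from left to right, is a syn elimination of a thiosulfinate over five centres, giving a thiocarbonyl compound and a sulfenic acid. In the reactant, S7 bears the isopropyl group and the oxygen O9 and is joined to S8. S8 is joined to C3, which carries the furan ring and H3. In the same step, H3-O9 forms, while H3-C3 and S8-S7 break. C3-S8 rises to a double bond and S7-O9 drops to a single bond. The sulfenic acid `CC(C)[S:7][OH:9]` keeps S7, O9 and H3, and the thiocarbonyl compound `[S:8]=[CH:3]c1ccco1` keeps C3 and S8. The reacting atoms O9, S7, S8, C3 and H3 form a ring of five atoms at the transition state.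

From the structures one would expect O9 to reach over the S8-S7 bond and take H3 from C3. The forecaster reasoned that the furan ring on C3 should conjugate with the developing thiocarbonyl group. The forecaster judged that the furan ring and the neighbouring sulfur should slightly acidify H3. The forecaster judged the S8-S7 bond to be long and weak from the outset. A barrier beneath that of a plain alkyl thiosulfinate should result from these features. The forecaster expected H3-C3 to be clearly stretched at the transition state, with H3 roughly midway between C3 and O9. S8-S7 should stretch as well, and the forecaster expected that cleavage to trail the hydrogen transfer somewhat. The forecaster concluded that the transition state should sit in the middle of the path, neither early nor late.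

The energies come first. The setting, unless another is named: free energy (low modes after Grimme, 1 M), ωB97M-V/def2-TZVP//B3LYP-D3(BJ)/def2-SVP, the gas phase, with a barrier measured from the reactant at its lowest located minimum. The climb to the transition state comes out as a barrier of 23.9 kcal/mol at ωB97M-V/def2-TZVP//B3LYP-D3(BJ)/def2-SVP in the gas phase, in free energy (low modes after Grimme, 1 M), above the reactant at its lowest located minimum. The blind forecast of 28.0 kcal/mol for the barrier in free energy (low modes after Grimme, 1 M) above the reactant at its lowest located minimum at ωB97M-V/def2-TZVP//B3LYP-D3(BJ)/def2-SVP in the gas phase was 4.1 kcal/mol too high. Conversion of `CC(C)[S@@](=O)SCc1ccco1` into the two products carries a 5.4 kcal/mol reaction energy at ωB97M-V/def2-TZVP//B3LYP-D3(BJ)/def2-SVP in the gas phase, in free energy (low modes after Grimme, 1 M), between the separate, relaxed molecules of the two sides. The path has a single stage.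

Geometry comes next. At the carbon end of the transfer, the path runs from H3-C3 measuring 1.11 Å at the reactant end of the path to H3-C3 measuring 1.35 Å at the transition state. The forecast of 1.38 Å for H3-C3 was 0.03 Å too long, which counts as a hit. The oxygen end of the transfer runs from H3-O9 measuring 1.25 Å to H3-O9 measuring 0.98 Å at the product end of the path. Between the two sulfur atoms, the path runs from S8-S7 measuring 2.25 Å at the reactant end of the path to S8-S7 measuring 2.57 Å at the transition state. The forecast of 2.55 Å for S8-S7 was 0.02 Å too short, which counts as a hit. The ring of reacting atoms at the saddle point shows an angle H3-C3-S8-S7 of 4° at the transition state.

Bonding within that ring is the remaining question. The bond orders are of Wiberg's kind, in the IAO basis and the charges are IAO charges, at B3LYP-D3(BJ)/def2-SVP. The optimised saddle point has an H3-C3 bond order of 0.44 at the transition state and an H3-O9 bond order of 0.43. Along the path H3-C3 and H3-O9 change together. For the sulfur-sulfur bond the structure has an S8-S7 bond order of 0.44 at the transition state, and the bond order of H3-C3 at the transition state, 0.44, and that of S8-S7, 0.44, are about the same. The two bonds next to the breaking ones stand at a C3-S8 bond order of 1.29 at the transition state and an S7-O9 bond order of 1.11. The charge on the migrating atom runs from 0.17 e on H3 at the reactant end of the path to 0.25 e on H3 at the transition state. At the oxygen, the charge runs from -0.79 e on O9 at the reactant end of the path to -0.65 e on O9 at the transition state. At the sulfur that bears the oxygen, it runs from 0.92 e on S7 at the reactant end of the path to 0.68 e on S7 at the transition state.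

How far have the bonds come at the saddle point? H3-C3 has made 52% of its change in bond order, and H3-O9 has made 50% of its change in bond order. H3-C3 and H3-O9 are about equally far along at the transition state. S8-S7 has made 46% of its change in bond order at the transition state. The three forming and breaking bonds have made 49% of their change in bond order on average. The blind forecast that the transition state would be central holds: this is a central transition state.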